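As drawn in `C=C(C(=O)OC)/[CH:2]=[CH:1]\[CH:3]=[CH:7]/[CH2:5]C>>C=C(C(=O)OC)[CH2:2]/[CH:1]=[CH:3]\[CH:7]=[CH:5]\C`, C2 is bonded to a carbon that bears both the methyl ester group and a terminal methylene, and C5 is bonded to a methyl group.

As drawn, from left to right, this step is a [1,5]-sigmatropic hydrogen shift.

The reactant is an open chain with three carbon-carbon double bonds, each separated from the next by one single bond. The one at the end of the chain is the methylene double bond on the ester-bearing carbon. C1-C2 and C7-C3 are the other two, and both are drawn cis. C3-C1 is the single bond between them. C2, C1, C3 and C7 each bear one hydrogen. C5 is a saturated carbon with H5, a second hydrogen and the methyl group, so C5 and its methyl group make up an ethyl group on C7.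

The reacting carbons form a run of five atoms: C2, C1, C3, C7 and C5. The two ends of this run differ as drawn: C2 is a doubly bonded carbon with one hydrogen, and C5 is a singly bonded carbon with two.

H5-C5 breaks and H5-C2 forms. In the same step C5-C7 rises to a double bond, C3-C1 rises to a double bond, C7-C3 drops to a single bond and C1-C2 drops to a single bond. The ester group, the terminal methylene and the methyl group lie outside the run, and none of their bonds stands among those that change.

New in the product, `C=C([CH2:2]/[CH:1]=[CH:3]\[CH:7]=[CH:5]\C)C(=O)OC`, is a saturated carbon at C2, which now bears the former H5 and a second hydrogen, and a diene made of C3-C1, drawn cis, and C5-C7, drawn trans, with C5 bearing one hydrogen and the methyl group.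

Counted from the reactant at its lowest located minimum; in this class one molecule passes through the saddle point; all at B3LYP-D3(BJ)/def2-SVP, geometries and harmonic frequencies too, as an ideal gas at 298.15 K and 1 atm.

From electronic to Gibbs free energy a barrier adds three changes: zero-point energy, thermal enthalpy, and entropy times minus the temperature.

This reaction's barrier: 35.1 kcal/mol in electronic energy, 32.9 kcal/mol in free energy; the correction is -2.2 kcal/mol.

Over 610 counted reactions of the class: a median of -1.9 kcal/mol, -2.9 kcal/mol to -1.1 kcal/mol for four in five; here it lies inside that range.

Taking 1.9 kcal/mol off the electronic barrier of each of these reactions gave the one in free energy to within 1.0 kcal/mol in at least four cases in five: the margin to keep.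

For this reaction the median correction gives 33.2 kcal/mol, the computed barrier 32.9 kcal/mol: a gap of 0.3 kcal/mol, inside the margin.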